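`C[c:4]1[c:2](O)o[cH:7][c:6]1N`

Which bonds among C2, C4, C6 and C7 are made and which change their order can be read from the drawn reaction, `C[c:4]1[c:2](O)o[cH:7][c:6]1N>>C[C:4]1=[C:6](N)[CH:7]2O[C:2]21O`. The steps classed with this one are steps that start from one molecule, taken from a public data set and computed anew; they share one pattern of bonds with it: a carbon-carbon bond forms, an aromatic carbon-carbon bond becomes a double bond, two aromatic carbon-carbon bonds become single bonds and two aromatic carbon-oxygen bonds become single bonds. Membership goes by the changing bonds and by which of them share an atom, not by what else the molecule bears; the largest member has 10 non-hydrogen atoms.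

The reactant is a substituted furan: a five-membered ring of C2, C4, C6, C7 and one oxygen, with that oxygen bonded to both C2 and C7. C2 carries a hydroxyl group, C4 a methyl group, C6 an amino group and C7 a hydrogen. As drawn, the ring has one double bond between C2 and C4 and another between C6 and C7, while C4 and C6 are joined by a single bond. The one new bond is C2-C7, which forms across the ring. C2-C4 drops to a single bond, C6-C7 drops to a single bond, and C6-C4 rises to a double bond. The product is bicyclic: the new bond closes a three-membered ring of C2, C7 and the oxygen, and it is shared with a four-membered carbon ring of C2, C4, C6 and C7. C2 now bears the hydroxyl group, the oxygen, C4 and C7. C7 bears its hydrogen, the oxygen, C2 and C6. C4, with its methyl group, and C6, with its amino group, are the two ends of the new double bond.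

Counted from the minimum at the reactant end of the path: electronic energies, gas phase, geometries from B3LYP-D3(BJ)/def2-SVP throughout. From B3LYP-D3(BJ)/def2-SVP to ωB97M-V/def2-TZVP this step's barrier goes from 80.6 kcal/mol to 78.3 kcal/mol: by -2.3 kcal/mol. The 61 steps of its class computed alike show -2.3 kcal/mol in the median for that change, eight of ten between -3.2 kcal/mol and -1.2 kcal/mol: this step lies inside that span. Add the class's median to a barrier at B3LYP-D3(BJ)/def2-SVP: in eight of ten or more of these steps the sum lay within 1.1 kcal/mol of the barrier at ωB97M-V/def2-TZVP; on a next step of the class allow for as much. If nothing is added, this step's barrier at B3LYP-D3(BJ)/def2-SVP is 2.3 kcal/mol off the one at ωB97M-V/def2-TZVP; adding the median gives 78.3 kcal/mol and leaves 0.0 kcal/mol: within the allowance. This step is itself among the 61 steps counted.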